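I start with what the forecaster had. It saw the structures, the bonds that change, the level, the medium and the question. The numbers stayed hidden from it. I take the same view of the reaction: `CC(C)(C)[N+:4](=[CH2:3])[O-:1].C1CC1[C:6]#[CH:9]>>CC(C)(C)[N:4]1[CH2:3][CH:9]=[C:6](C2CC2)[O:1]1`. As drawn, from left to right, this step is a 1,3-dipolar cycloaddition of a nitrone to an alkyne. Partner A is `[CH2:3]=[N+:4]([O-:1])C(C)(C)C`, which bears O1, C3 and N4, and partner B is `[CH:9]#[C:6]C1CC1`, which bears C6 and C9.

I read the drawing before anything else. N4 carries the tert-butyl group. N4 also holds a double bond to C3 and a single bond to O1, and O1 bears the formal negative charge. C3 is a bare methylene end. In partner B a triple bond joins C6 and C9. C6 bears the cyclopropyl group, and C9 carries one hydrogen. Two bonds form: C3-C9 and O1-C6. C3-N4 drops to a single bond. The product is a ring of five atoms: O1, N4, C3, C9 and C6. Inside it, C9 and C6 are joined by a double bond, and the cyclopropyl group sits on C6, next to O1.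

Now the forecaster's reasoning. The forecaster reasoned that the nitrone would donate into the alkyne. It expected the carbon-carbon bond to run ahead of the carbon-oxygen bond at the saddle, so C3-C9 should be shorter than O1-C6. The forecaster thought the cyclopropyl group on C6 would widen O1-C6 slightly. Both distances should stay well above bonded values. The forecaster reasoned that a quite exothermic step should reach its saddle before much ring geometry could develop. The forecaster concluded that the transition state should be early. The forecaster expected a barrier a bit above that of an activated alkyne.

I turn to the calculation. The path runs in one stage.

I go to the saddle point and take one bond at a time. The calculation has C3-C9 at 2.14 Å at the transition state. The forecast of 2.18 Å for C3-C9 is 0.04 Å longer than the calculated value and counts as a hit.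

I commit to the other bond. The optimised structure has O1-C6 at 2.18 Å. For that distance, the forecast of 2.30 Å for O1-C6 is 0.12 Å longer than the calculated value and counts as a hit. The product holds C3-C9 at 1.50 Å at the product end of the path and O1-C6 at 1.36 Å.

How far have the bonds come? I need a measure for that. The bond orders are of Wiberg's kind, in the IAO basis and the charges are IAO charges, at B3LYP-D3(BJ)/def2-SVP. The forming bonds stand at a C3-C9 bond order of 0.37 at the transition state and an O1-C6 bond order of 0.28. C3-C9 has covered 37% of the way to its product bond order, and O1-C6 has covered 27% of the way to its product bond order. The old bonds show a C3-N4 bond order of 1.40, a C9-C6 bond order of 2.46 and an N4-O1 bond order of 1.23. The two forming bonds have made 32% of their change in bond order on average. On the place of the saddle along the path, the blind forecast that the transition state would be early holds: the transition state is early.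

Now I can talk about energy. What follows is electronic energy at ωB97M-V/def2-TZVP on geometries from B3LYP-D3(BJ)/def2-SVP in the gas phase, with each barrier counted from the separated molecules, wherever nothing else is named.

Each partner has to pay for its distortion. Partner A takes an electronic distortion energy of partner A of 11.5 kcal/mol at B3LYP-D3(BJ)/def2-SVP in the gas phase. Partner B takes an electronic distortion energy of partner B of 10.0 kcal/mol at B3LYP-D3(BJ)/def2-SVP in the gas phase. Against these stands an electronic interaction energy of -13.5 kcal/mol between the two distorted partners at the transition state at B3LYP-D3(BJ)/def2-SVP in the gas phase.

I look at the whole step next. Its balance comes to a reaction energy of -50.6 kcal/mol between the separate, relaxed molecules of the two sides, in electronic energy at ωB97M-V/def2-TZVP//B3LYP-D3(BJ)/def2-SVP in the gas phase.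

Last comes the climb itself, and I take it in two passes. The geometry method alone yields a 7.9 kcal/mol barrier above the separated molecules, in electronic energy at B3LYP-D3(BJ)/def2-SVP in the gas phase. The reference energies yield a 12.8 kcal/mol barrier above the separated molecules, in electronic energy at ωB97M-V/def2-TZVP//B3LYP-D3(BJ)/def2-SVP in the gas phase. The blind forecast of 15.5 kcal/mol for the barrier in electronic energy above the separated molecules at ωB97M-V/def2-TZVP//B3LYP-D3(BJ)/def2-SVP in the gas phase lies 2.7 kcal/mol over the calculated value.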